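Look at what you can read off the drawing: `c1(C/[N+]([O-:9])=C/c2cc(c([O-])c(c2)C(C)(C)C)C(C)(C)C)ccccc1.[CH3:3][Br:5]>>C(c1ccccc1)/[N+]([O:9][CH3:3])=C/c1cc(c(c(C(C)(C)C)c1)[O-])C(C)(C)C.[Br-:5]`. On the left, O9 carries a formal negative charge and sits on a positively charged nitrogen. That nitrogen also bears a benzyl group and is double-bonded to a carbon attached to the ring. The ring holds a second negatively charged oxygen between two tert-butyl groups, and that oxygen stands unchanged on the right. And the partner? C3 is a methyl carbon, and its one heavy neighbour is Br5. Which bonds change? O9-C3 forms and C3-Br5 breaks, giving a bromide ion.

In kind, the step is an SN2 attack on an alkyl halide by an anion.

So how high is the barrier of this step? And when you quote it, which kind of energy do you mean, and from where do you count?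

Take one convention to begin with: gas-phase electronic energy is meant, counted from the isolated molecules, where nothing else is named. The energies and geometries were produced by OrbMol v2, which is a neural network potential. In these terms, your step has a 6.4 kcal/mol barrier in electronic energy above the separate molecules. One starting conformer underlies the barrier.

What changes when you move to the next kind of energy on hand? Free energy (298 K, 1 atm, low modes after Grimme) in place of electronic energy lifts the barrier counted from the separated molecules by 12.9 kcal/mol. In that treatment, each vibration lies between a simple oscillator and a free rotor, and the softer the vibration, the closer to the rotor. Your step now has a 19.3 kcal/mol barrier in free energy above the separated molecules.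

Now turn to the other setting, the place where the count begins. Which other reference does the calculation offer? Counting from the two partners' complex instead of the separate molecules adds 9.7 kcal/mol to the electronic barrier. Back in electronic energy, your step has a 16.1 kcal/mol barrier in electronic energy above the complex of the two partners. In free energy, on that same reference, it has a 17.9 kcal/mol barrier in free energy above the two partners' complex. The potential approximates ωB97M-V/def2-TZVPD.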